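`C=C/[CH:5]=[N+:1](\C)[CH2-:8].C[C:4]#[C:9]CC#N`

Let's start with what stays put. The partner is the same in both reactions, `C[C:4]#[C:9]CC#N`, with a methyl group on C4 and, on C9, a methylene arm that ends in the cyano group. The other molecule keeps its core too: N1 carries a methyl group and a formal positive charge, C8 is a methylene end with a formal negative charge, and C5 is double-bonded to N1. On the board we draw the vinyl reaction, `C=C/[CH:5]=[N+:1](\C)[CH2-:8].C[C:4]#[C:9]CC#N>>C=C[C@@H:5]1[N:1](C)[CH2:8][C:4](C)=[C:9]1CC#N`, and beside it the acetyl reaction, `C/[N+:1]([CH2-:8])=[CH:5]\[C:3](C)=O.C[C:4]#[C:9]CC#N>>C[N:1]1[CH2:8][C:4](C)=[C:9](CC#N)[C@@H:5]1[C:3](C)=O`. In each of them C5-C9 forms, C8-C4 forms, C5-N1 goes from a double bond to a single bond, and C9-C4 goes from a triple bond to a double bond. Each product holds a ring of five atoms.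

One thing differs: the group on C5. That carbon gains a bond in the reaction, and the change sits directly on it. What does this do to the barrier? What happens at C5-C9, the new bond on the changed carbon, and what happens at C8-C4, on the other side of the ring? Where does the step end?

For the energies, unless something else is named, barriers are counted from the separated molecules and given in electronic energy, in the gas phase, at ωB97M-V/def2-TZVP//B3LYP-D3(BJ)/def2-SVP. On the barrier, the calculation finds that going from the acetyl member to the vinyl member lowers the barrier in electronic energy above the separated molecules at ωB97M-V/def2-TZVP//B3LYP-D3(BJ)/def2-SVP in the gas phase by 6.4 kcal/mol, from 5.2 kcal/mol to -1.2 kcal/mol.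

Now we look at each transition state. In the vinyl member the reacting atoms form a ring of five atoms. In the acetyl member the shape is s-cis: the non-reacting carbonyl group on C5 has its oxygen on the same side of its bond to C5 as the double bond C5-N1.

For the bonds, the bond orders are of Wiberg's kind, in the IAO basis, at B3LYP-D3(BJ)/def2-SVP. We take C5-C9, at the carbon that carries the group, and then C8-C4: how far has each come in the two members? The two members are about the same in the mean share of their change in bond order that the two forming bonds have made, the share of its change in bond order that C5-C9 has made, the share of its change in bond order that C8-C4 has made and the synchronicity, all at the transition state. As for the position along the path, the transition state is early in both members.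

Where does the step end? In the calculation, the reaction energy in electronic energy between the separate, relaxed molecules of the two sides at ωB97M-V/def2-TZVP//B3LYP-D3(BJ)/def2-SVP in the gas phase for the acetyl member, -76.8 kcal/mol, is higher than that for the vinyl member, -85.6 kcal/mol.

One more look at the two computed barriers: the barrier in electronic energy above the separated molecules at B3LYP-D3(BJ)/def2-SVP in the gas phase for the acetyl member, 2.0 kcal/mol, is higher than that for the vinyl member, -3.7 kcal/mol.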